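Picture what the forecaster had on the desk: the drawn structures, the list of bonds that change, and the question. It had no energy, no length, no geometry from any calculation. You are in the same position for the next few minutes, so look at the drawing with me.

The reaction is `CO[C:1]1([OH:8])C[CH:5]1O.[O:3]=[CH2:9]>>CO[C:1](C[CH:5](O)[CH2:9][OH:3])=[O:8]`. To fix the names, partner A is `CO[C:1]1([OH:8])C[CH:5]1O`, which bears C1, C5, H8 and O8, and partner B is `[CH2:9]=[O:3]`, which bears O3 and C9. C1 sits in a three-membered ring and carries a methoxy group and the hydroxyl group made of O8 and H8. C5 is its ring neighbour and carries a hydroxyl group of its own. What has to happen? C5-C9 forms and O3-H8 forms. C5-C1 breaks and O8-H8 breaks. The reacting atoms close a ring of six at the transition state, and the product is an open chain with a methyl ester at C1.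

How did the forecaster get from there to its guesses? The forecaster reasoned that the small ring would make the breaking ring bond weak. It thought that the methoxy oxygen next to C1 should stabilise the carbonyl group developing there. The forecaster judged that the hydroxyl hydrogen should be handed over to O3 at small cost. It also expected the unhindered carbonyl partner to help the new carbon-carbon bond. From all this the forecaster expected a comparatively easy barrier for a thermal process of this type. It pictured a transition state roughly midway along the path, and it expected the ring bond to be stretched there. The hydroxyl bond should, in the forecaster's view, be appreciably but incompletely broken.

Now the calculation, geometry first. The saddle point shows C5-C9 at 2.21 Å and O3-H8 at 1.49 Å and C5-C1 at 1.86 Å and O8-H8 at 1.04 Å at the transition state. For the starting values, the calculation gives C5-C1 measuring 1.49 Å at the reactant end of the path and O8-H8 measuring 0.98 Å.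

How far has each bond changed? A word on terms: by bond order is meant the Wiberg bond order in the IAO basis, by charge the IAO charge, at B3LYP-D3(BJ)/def2-SVP. With that settled, the calculation finds that C5-C1 has covered 49% of the way to its product bond order at the transition state, and that O8-H8 has covered 19% of the way to its product bond order. Over the whole set, the four forming and breaking bonds have made 30% of their change in bond order on average.

How high is the climb? The convention comes first: what follows is electronic energy at ωB97M-V/def2-TZVP on geometries from B3LYP-D3(BJ)/def2-SVP in the gas phase wherever nothing else is named, with each barrier counted from the separated molecules. The calculation gives a barrier of 17.4 kcal/mol in electronic energy above the separated molecules at ωB97M-V/def2-TZVP//B3LYP-D3(BJ)/def2-SVP in the gas phase.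

Now you can go through the guesses one by one. On the ring bond: the blind forecast of 2.05 Å for C5-C1 at the transition state came out 0.19 Å too long. On the hydroxyl bond: the forecast of 1.15 Å for O8-H8 came out 0.11 Å too long, which counts as a hit. On the place of the saddle point along the path: the blind forecast that the transition state would be central does not hold: the saddle point is early. On the energy: the blind forecast of 30.0 kcal/mol for the barrier in electronic energy above the separated molecules at ωB97M-V/def2-TZVP//B3LYP-D3(BJ)/def2-SVP in the gas phase came out 12.6 kcal/mol too high.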